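What is the barrier of this step, when one saddle point can be quoted as several different numbers?

Look first at the drawing: `CC/[CH:1]=[N+:6](/C)[O-:3].COC(=O)O[CH:7]=[CH2:8]>>CC[C@@H:1]1[N:6](C)[O:3][C@H:7](OC(=O)OC)[CH2:8]1`. C1 carries an ethyl group and a hydrogen and is double-bonded to N6, which carries a methyl group and the formally negative oxygen O3. On the other partner, C7 carries a hydrogen and the oxygen of the methoxycarbonyloxy group, while C8 is a bare methylene end. As drawn, from left to right, this step is a 1,3-dipolar cycloaddition of a nitrone to an alkene. Two bonds form, C1-C8 and O3-C7, and C1-N6 and C8-C7 each drop to a single bond.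

From these structures one would expect O3 to be the nucleophilic end of the dipole and C7 to be the electrophilic end of the alkene. The forecaster reasoned that this match lowers the barrier, and that the acyloxy-type activation should keep the climb in check. The forecaster argued that two pi bonds are traded for two sigma bonds, and that the saturated ring takes back part of that gain. It reasoned that the nitrone gives up its allyl-type delocalization, so the release of energy should stay limited.

Now we need a convention for every number that comes next: the level is ωB97M-V/def2-TZVP//B3LYP-D3(BJ)/def2-SVP in the gas phase, the energies are given in electronic energy and a barrier is counted from the separated molecules, unless something else is named. The step has a barrier of 11.9 kcal/mol above the separated molecules, in electronic energy at ωB97M-V/def2-TZVP//B3LYP-D3(BJ)/def2-SVP in the gas phase. The blind forecast of 14.0 kcal/mol for the barrier in electronic energy above the separated molecules at ωB97M-V/def2-TZVP//B3LYP-D3(BJ)/def2-SVP in the gas phase proved 2.1 kcal/mol too high.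

So that is one number, and you asked about several. Keep the geometries and change the method: one set of structures, the saddle point and the minima on both sides as optimised at B3LYP-D3(BJ)/def2-SVP, gives a barrier in electronic energy above the separated molecules in the gas phase of 6.5 kcal/mol at B3LYP-D3(BJ)/def2-SVP, 6.4 kcal/mol at B3LYP-D3(BJ)/6-31G(d), 5.3 kcal/mol at PBE0-D3(BJ)/def2-SVP, 8.9 kcal/mol at ωB97X-D/def2-SVP and 11.9 kcal/mol at ωB97M-V/def2-TZVP. Start with the basis set alone: in electronic energy in the gas phase, the change from B3LYP-D3(BJ)/def2-SVP to B3LYP-D3(BJ)/6-31G(d)//B3LYP-D3(BJ)/def2-SVP moves the barrier, counted from the separated molecules, by 0.1 kcal/mol: the two values count as about the same. A change of functional comes next: in electronic energy in the gas phase, the change from B3LYP-D3(BJ)/def2-SVP to PBE0-D3(BJ)/def2-SVP//B3LYP-D3(BJ)/def2-SVP lowers the barrier, counted from the separated molecules, by 1.2 kcal/mol. The third comparison runs the other way: in electronic energy in the gas phase, the change from B3LYP-D3(BJ)/def2-SVP to ωB97X-D/def2-SVP//B3LYP-D3(BJ)/def2-SVP raises the barrier, counted from the separated molecules, by 2.4 kcal/mol.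

Now look at where the step leads. The step ends with a reaction energy of -29.2 kcal/mol between the minima at the two ends of the path, in electronic energy at ωB97M-V/def2-TZVP//B3LYP-D3(BJ)/def2-SVP in the gas phase. The geometry's own level has a reaction energy of -22.6 kcal/mol between the minima at the two ends of the path, in electronic energy at B3LYP-D3(BJ)/def2-SVP in the gas phase. The two sides also have a reaction energy of -38.0 kcal/mol between the separate, relaxed molecules of the two sides, in electronic energy at ωB97M-V/def2-TZVP//B3LYP-D3(BJ)/def2-SVP in the gas phase. The blind forecast of -24.0 kcal/mol for the reaction energy in electronic energy between the separate, relaxed molecules of the two sides at ωB97M-V/def2-TZVP//B3LYP-D3(BJ)/def2-SVP in the gas phase proved 14.0 kcal/mol too high.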